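`C[N+:5](=[CH2:3])[N-:4]C(=O)C(F)(F)F.C1CC1[CH:1]=[CH2:8]>>C[N:5]1[CH2:3][C@H:1](C2CC2)[CH2:8][N:4]1C(=O)C(F)(F)F`

`C[N+:5](=[CH2:3])[N-:4]C(=O)C(F)(F)F.COC[CH:1]=[CH2:8]>>COC[C@@H:1]1[CH2:3][N:5](C)[N:4](C(=O)C(F)(F)F)[CH2:8]1`

Each of the two reactions drawn here, read from left to right, is a 1,3-dipolar cycloaddition of an azomethine imine to an alkene.

In the cyclopropyl member and the methoxymethyl member alike, the azomethine imine is one and the same molecule. Its C3 is a methylene end, double-bonded to N5; N5 carries a methyl group and the formal positive charge; N4, bonded to N5, carries the formal negative charge and a trifluoroacetyl group. The alkene in both has a terminal methylene carbon, C8, double-bonded to C1, and C1 holds one hydrogen and one substituent. The new bonds are likewise common to the two reactions: C3-C1 forms and N4-C8 forms. C3-N5 drops to a single bond, C1-C8 drops to a single bond, and the formal charges on N4 and N5 are gone in the products.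

The one group that is changed is the substituent on C1. In the cyclopropyl member it is a cyclopropyl group, a three-membered carbon ring attached through one of its ring carbons. In the methoxymethyl member it is a methoxymethyl group, in which a methylene carbon attached to C1 bears an oxygen atom with a methyl group. In each case the group stands directly on an atom that gains a bond. Each product is a saturated five-membered ring with two neighbouring nitrogen atoms. Going round that ring, one meets N5, C3, C1, C8 and N4.

Both levels use one set of geometries, optimised at B3LYP-D3(BJ)/def2-SVP; the two barriers have the same kind of zero: the separated molecules; at 1.0 kcal/mol or less a gap counts as too close to call; the numbers compared are electronic energies in the gas phase.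

For the cyclopropyl member the barrier at B3LYP/def2-SVP is 15.3 kcal/mol, for the methoxymethyl member it is 14.1 kcal/mol: the two lie 1.2 kcal/mol apart, and the methoxymethyl member has the lower barrier.

At B3LYP-D3(BJ)/def2-SVP, the cyclopropyl member has a barrier of 6.5 kcal/mol and the methoxymethyl member one of 5.0 kcal/mol; between the two lies a gap of 1.5 kcal/mol, the methoxymethyl member being the lower.

Set against B3LYP/def2-SVP, B3LYP-D3(BJ)/def2-SVP moves the cyclopropyl member's barrier by -8.8 kcal/mol and the methoxymethyl member's by -9.1 kcal/mol; taken as the methoxymethyl member's barrier less the cyclopropyl member's, the gap is -1.2 kcal/mol at B3LYP/def2-SVP and -1.5 kcal/mol at B3LYP-D3(BJ)/def2-SVP, a move of 0.3 kcal/mol.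

For the 105 pairs counted in this class, which 134 reactions make up, a barrier's move has a median size of 9.3 kcal/mol, a gap's move one of 0.8 kcal/mol, and eight of ten gaps move by no more than 1.3 kcal/mol; where the gap is called at B3LYP/def2-SVP, in 74 pairs, the order holds at B3LYP-D3(BJ)/def2-SVP in 65, turns in none and is too close to call in 9; this pair is among those counted.

If a further pair of this class is in question, carry the gap over from B3LYP/def2-SVP to B3LYP-D3(BJ)/def2-SVP unchanged and allow 1.3 kcal/mol, which covers eight cases of ten; the barriers themselves move at least twice as far: 9.3 kcal/mol in the median against 0.8 kcal/mol; how true either level is lies outside these numbers.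

The gap of this pair moves by 0.3 kcal/mol, which lies within the 1.3 kcal/mol that covers eight cases of ten; the order of the two holds, with the methoxymethyl member the lower at B3LYP/def2-SVP as at B3LYP-D3(BJ)/def2-SVP.

How often such an estimate holds was counted on some computed cases of the class; for further cases it may hold less often.

The members are compared by their exo transition states, and the endo ones are left out.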